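`C#C[C:6]1([O:7]C)[O:5][CH:8]1O`

Let us draw the ring of four atoms in which everything happens: C6, O5, C8 and O7. In the reactant `C#C[C:6]1([O:7]C)[O:5][CH:8]1O` three of them already make up the epoxide, with C6 and C8 bridged by O5. The fourth, O7, is the oxygen of the methoxy group and hangs on C6. C6 also carries the ethynyl group, and C8 carries a hydroxy group and one hydrogen.

Now the product, `C#C[C:6](=[O:5])[CH:8](O)[O:7]C`. The three-membered ring is gone. O5 stays on C6 and is drawn there as a carbonyl oxygen, and the methoxy oxygen now stands on the neighbouring carbon. Reading the two drawings against each other, we get the list of changes. C8-O5 breaks, which opens the epoxide. C6-O7 breaks, which releases the methoxy group from its old carbon. C8-O7 forms, which attaches it to the new one. C6-O5 rises to a double bond. So the methoxy group walks from one carbon to the next while the ring oxygen turns into a ketone oxygen.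

What do we want to know? Does the epoxide open while the methoxy group is still held at C6, or do these events run side by side? Where on the way does the transition state lie? And how high is the climb?

Two conventions go on the board. For the bonds, by bond order is meant the Wiberg bond order in the IAO basis. For the energies, energies are given in electronic energy at B3LYP-D3(BJ)/def2-SVP in the gas phase, unless something else is named, and a barrier is counted from the minimum at the reactant end of the path.

We start at the reactant end and look at the three distances around C8 and C6, above all at the epoxide bond to C8 and at the gap between C8 and the methoxy oxygen. The calculation gives that at 1% of the stretch of the path in which the bonds change the electronic energy at B3LYP-D3(BJ)/def2-SVP in the gas phase is 10.3 kcal/mol above the minimum at the reactant end of the path, with C8-O7 at 2.43 Å (bond order 0.04), C8-O5 at 1.60 Å (0.77), C6-O7 at 1.38 Å (0.96).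

Which bond sets the sequence? For the ring opening and the arrival of the methoxy oxygen at C8, the calculation gives that along the path C8-O5 changes before C8-O7. For the ring opening and the departure of that oxygen from its old carbon, along the path C6-O7 lags behind C8-O5.

Next we ask where the top of the hill stands within this sequence. According to the calculation, the transition state comes at 52% of the stretch of the path in which the bonds change.

How high is that top? The path itself shows a barrier of 37.9 kcal/mol in electronic energy above the minimum at the reactant end of the path at B3LYP-D3(BJ)/def2-SVP in the gas phase. On the same geometries the second method yields a barrier of 41.2 kcal/mol in electronic energy above the minimum at the reactant end of the path at ωB97M-V/def2-TZVP//B3LYP-D3(BJ)/def2-SVP in the gas phase.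

Now we go over the top, toward the product end, and look at the methoxy oxygen between its two carbons. How is O7 shared between C6 and C8 there, and what remains of the old epoxide bond? The calculation gives that at 76% of the stretch of the path in which the bonds change the electronic energy at B3LYP-D3(BJ)/def2-SVP in the gas phase is 26.1 kcal/mol above the minimum at the reactant end of the path, with C8-O7 at 1.86 Å (bond order 0.55), C8-O5 at 2.40 Å (0.08), C6-O7 at 1.90 Å (0.26).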